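The same two molecules, and two ways to join them. That is the fork. I start with `C/[N+:8]([CH2-:5])=[CH:4]\c1ccccc1` and `C[C:6]#[CH:3]`. In the one, C5, N8 and C4 are linked in a chain. N8 has a formal plus charge and C5 a formal minus charge. N8 also carries a methyl group. C4 carries the phenyl group, and C5 is a methylene end. In the other, C3 and C6 share a triple bond. C6 carries a methyl group and C3 a hydrogen.

The chain has two ends, C4 and C5. The triple bond has two ends, C3 and C6. I see two ways to pair them, and I write both down.

One pairing is `C/[N+:8]([CH2-:5])=[CH:4]\c1ccccc1.C[C:6]#[CH:3]>>C[N:8]1[CH2:5][C:6](C)=[CH:3][C@H:4]1c1ccccc1`. I read it through. C4-C3 forms and C5-C6 forms. The methyl-bearing C6 goes to C5, the end with no substituent. This is the substituted carbon at unsubstituted carbon path.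

The other pairing is `C/[N+:8]([CH2-:5])=[CH:4]\c1ccccc1.C[C:6]#[CH:3]>>C[N:8]1[CH2:5][CH:3]=[C:6](C)[C@@H:4]1c1ccccc1`. Here C4-C6 forms and C5-C3 forms. The methyl-bearing C6 goes to C4, the end with the phenyl group. This is the substituted carbon at substituted carbon path.

Now I check what the two share. On each path two new carbon-carbon bonds close a ring of five atoms. N8 stays in that ring, between C4 and C5. C4-N8 drops to a single bond. The triple bond between C3 and C6 becomes a double bond inside the ring. The difference lies in the neighbours of C6: C5 in one product, C4 in the other.

That leaves my questions. How high is the barrier on each path? Do the two barriers stand apart? How evenly do the two new bonds grow at each transition state? Where does the charge sit on the reacting carbons?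

I go to the transition states. The charges are IAO charges and the bond orders are of Wiberg's kind, in the IAO basis, at B3LYP-D3(BJ)/def2-SVP. The transition state is early in both paths.

I take the substituted carbon at unsubstituted carbon path. How do its two new bonds stand? At the transition state of the substituted carbon at unsubstituted carbon path, C5-C6 and C4-C3 are about equally far along. Among its reacting carbons I find C5 with a charge of -0.29 e at the transition state of the substituted carbon at unsubstituted carbon path, C3 with a charge of -0.27 e and C6 with a charge of -0.05 e.

I turn to the substituted carbon at substituted carbon path. Among its reacting carbons I find C5 with a charge of -0.27 e at the transition state of the substituted carbon at substituted carbon path, C6 with a charge of -0.05 e and C3 with a charge of -0.27 e.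

Now I put energies on the two paths. The level is ωB97M-V/def2-TZVP//B3LYP-D3(BJ)/def2-SVP in the gas phase, the energies are given in electronic energy and a barrier is counted from the separated molecules, unless something else is named. How high is each barrier? The barrier in electronic energy above the separated molecules at ωB97M-V/def2-TZVP//B3LYP-D3(BJ)/def2-SVP in the gas phase on the substituted carbon at unsubstituted carbon path, 1.1 kcal/mol, and that on the substituted carbon at substituted carbon path, 0.7 kcal/mol, are about the same. Do they stand apart? The barrier in electronic energy above the separated molecules at ωB97M-V/def2-TZVP//B3LYP-D3(BJ)/def2-SVP in the gas phase of the substituted carbon at substituted carbon path and that of the substituted carbon at unsubstituted carbon path lie 0.4 kcal/mol apart, which counts as about the same. Is there a verdict between the two? The substituted carbon at substituted carbon path and the substituted carbon at unsubstituted carbon path lie too close to name a winner.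

I move on to what sets the two transition states apart. How evenly do the new bonds grow on each path? The synchronicity at the transition state of the substituted carbon at unsubstituted carbon path, 0.97, is larger than that at the transition state of the substituted carbon at substituted carbon path, 0.86. And the mean progress of those bonds, and the charge on C4? The two paths are about the same in the mean share of their change in bond order that the two forming bonds have made and the charge on C4, all at the transition state.

Next I compare the two rings as formed. The reaction energy in electronic energy between the separate, relaxed molecules of the two sides at ωB97M-V/def2-TZVP//B3LYP-D3(BJ)/def2-SVP in the gas phase on the substituted carbon at unsubstituted carbon path, -87.8 kcal/mol, and that on the substituted carbon at substituted carbon path, -88.6 kcal/mol, are about the same.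

One more pair of barriers comes from the level of the geometries, and I set it beside the first pair. The barrier in electronic energy above the separated molecules at B3LYP-D3(BJ)/def2-SVP in the gas phase on the substituted carbon at unsubstituted carbon path, -0.3 kcal/mol, is higher than that on the substituted carbon at substituted carbon path, -1.5 kcal/mol.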